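Student: If I swap one methyl group on the migrating carbon for a hydroxy group, what does that do to the barrier of this shift from oxygen to nitrogen?

Tutor: Let us read the structures before any number. The methyl member is `C[NH:3][O:5][CH:9](C)C` and gives `C[N@@H+:3]([O-:5])[CH:9](C)C`. The hydroxy member is `C[NH:3][O:5][CH:9](C)O` and gives `C[N@@H+:3]([O-:5])[C@H:9](C)O`. In each reactant N3 bears a methyl group and a hydrogen and is bonded to O5, and O5 is bonded to C9. Between reactant and product C9-O5 breaks and C9-N3 forms, while N3 and O5 are bonded on both sides. The product is drawn with a positive formal charge on N3 and a negative one on O5. The three reacting atoms form a ring of three atoms at the transition state. The group that varies sits on C9 itself, the one atom that takes part in both changing bonds. C9 keeps one methyl group and one hydrogen in both members. The other place on C9 holds a second methyl group in one case and a hydroxy group in the other.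

What would one expect from the drawings alone? The forecaster pictured C9 at the saddle point as loosely bound to both N3 and O5. It reasoned that the breaking bond would be polarised toward oxygen, so that C9 would carry positive character there. The forecaster argued that a lone pair of a hydroxy oxygen attached directly to C9 should feed electron density into that carbon. It thought that the hydroxy hydrogen could also lean toward the oxygen that takes up negative charge. Two methyl groups, in the forecaster's view, would support such a centre much more weakly. The forecaster assumed that an internal contact of the hydroxy group with the nitrogen lone pair in the reactant might trim the advantage. It therefore expected the hydroxy member to have the lower barrier.

A word on conventions: what follows is electronic energy at B3LYP-D3/TZVP in the gas phase wherever nothing else is named, with each barrier counted from the reactant as the data set optimised it on its own. The energies are the RGD1 data set's own, at B3LYP-D3/TZVP; the set assigned each saddle point to its reaction with a trained classifier and reports no path followed from any of them at a DFT level; bond orders and charges are ours, at B3LYP-D3(BJ)/def2-SVP on the data set's geometries. On which member it is, the blind forecast that the hydroxy member would have the lower barrier holds: the barrier in electronic energy at B3LYP-D3/TZVP in the gas phase (above the reactant as the data set optimised it on its own) for the hydroxy member, 67.0 kcal/mol, is lower than that for the methyl member, 72.4 kcal/mol. For the size of the difference: the blind forecast of 6.0 kcal/mol for the gap by which the hydroxy member would lie below the other, both barriers taken in electronic energy at B3LYP-D3/TZVP in the gas phase (above the reactant as the data set optimised it on its own), came out 0.6 kcal/mol too large, which counts as a hit. Stated directly, the barrier in electronic energy at B3LYP-D3/TZVP in the gas phase (above the reactant as the data set optimised it on its own) of the hydroxy member lies 5.4 kcal/mol below that of the methyl member.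

Now the two saddle points, bond by bond. The breaking bond comes up at once, as the varied group stands on C9: C9-O5 at the transition state of the hydroxy member, 2.05 Å, is longer than that bond at the transition state of the methyl member, 1.98 Å. For how far the bonds have changed, the bond orders are of Wiberg's kind, in the IAO basis, at B3LYP-D3(BJ)/def2-SVP on the data set's geometries. Within each member, at the transition state of the methyl member, C9-O5 is further along than C9-N3, and C9-O5 is further along than C9-N3 at the transition state of the hydroxy member. Averaged over the two bonds, the mean share of their change in bond order that the two forming and breaking bonds have made at the transition state of the methyl member, 58%, and that at the transition state of the hydroxy member, 56%, are about the same, and the transition state is central in both members. As to how evenly the two bonds change, the synchronicity at the transition state of the methyl member, 0.79, is larger than that at the transition state of the hydroxy member, 0.64. On the product side, the reaction energy in electronic energy at B3LYP-D3/TZVP in the gas phase (between the molecules of the two sides, each as the data set optimised it on its own) for the hydroxy member, 12.1 kcal/mol, is lower than that for the methyl member, 13.7 kcal/mol.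

And the forming bond's length at the transition state? In this pair the lower barrier in electronic energy at B3LYP-D3/TZVP in the gas phase goes with the longer C9-N3 distance at the transition state.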